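What is broken and what is made in the step `CC(=O)c1ccc([C:5]2=[C:8](Cl)[CH2:1][O:9][C:7](=O)[CH2:6]2)cc1>>CC(=O)c1ccc([C:5]([C:8](Cl)=[CH2:1])=[CH2:6])cc1.O=[C:7]=[O:9]`, and where do the atoms of the ring go? Two bonds have to be broken, C6-C7 and C1-O9, and no pair of atoms that is unbonded on the left is bonded on the right; the new double bonds of the right side stand between atoms already joined on the left. As drawn, from left to right, this step is a retro-hetero-Diels-Alder loss of carbon dioxide from a 3,6-dihydro-2-pyranone to a diene. The left side is one molecule, `CC(=O)c1ccc([C:5]2=[C:8](Cl)[CH2:1][O:9][C:7](=O)[CH2:6]2)cc1`, a cyclic ester whose six-membered ring runs through C5, C8, C1, O9, C7 and C6. C7 is the carbonyl carbon of the ester and O9 its ring oxygen. C5 and C8 are the two carbons of the ring's double bond, C5 bearing a benzene ring with an acetyl group in the para position and C8 bearing a chlorine atom. C1 and C6 are the ring's two methylene carbons. The right side is two molecules: the open-chain diene `[CH2:1]=[C:8](Cl)[C:5](=[CH2:6])c1ccc(C(C)=O)cc1` and carbon dioxide, `O=[C:7]=[O:9]`. With C6-C7 gone, C6-C5 rises to a double bond. With C1-O9 gone, C8-C1 rises to a double bond. C5-C8 drops to a single bond, and it is the central bond of the diene, with C1 and C6 as the methylene ends. O9-C7 rises to a double bond, and C7 with its two oxygens is the carbon dioxide.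

The class is one in which one molecule becomes two; both reaction energies are differences between the separate, relaxed molecules of the two sides, product side less reactant side; energies, geometries and harmonic frequencies alike come from B3LYP-D3(BJ)/def2-SVP, gas phase; each species counts as an ideal gas at 1 atm, 298.15 K. This step's reaction energy is 3.1 kcal/mol in electronic energy and -11.7 kcal/mol in free energy: a correction of -14.8 kcal/mol. -12.0 kcal/mol is the entropy term by itself: splitting one molecule into two trades vibration for translation and rotation; the rest of the correction, -2.8 kcal/mol, is zero-point energy and thermal enthalpy. Class aside, over 8,144 computed steps in which one molecule becomes two, none larger than 24 non-hydrogen atoms, the median of the corrections is -15.1 kcal/mol and four in five fall between -17.1 kcal/mol and -13.3 kcal/mol; where no class is known, take 15.1 kcal/mol off the electronic reaction energy and keep a margin of 2.0 kcal/mol. That margin comes from the steps counted, most of which lose a small molecule, and does not hold for every class: many steps that split a molecule take off about 18 kcal/mol. The 492 steps counted for this class have their median correction at -14.5 kcal/mol, and four in five of the corrections lie between -15.2 kcal/mol and -13.7 kcal/mol; this step's own correction lies inside that range. For a further step of the class: take 14.5 kcal/mol off its electronic reaction energy to obtain the one in free energy; margin 0.8 kcal/mol, that range's farthest reach from its median; what the margin covers is the correction's spread, not the error of a reaction energy. On this step the coarser rule gives -12.0 kcal/mol against -11.7 kcal/mol computed: 0.3 kcal/mol apart, inside the coarser rule's margin of 2.0 kcal/mol. With the class known, 3.1 kcal/mol less 14.5 kcal/mol comes to -11.4 kcal/mol, which leaves 0.3 kcal/mol to the computed -11.7 kcal/mol, inside the class's margin of 0.8 kcal/mol; here the two rules come equally near.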